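Start with what is drawn. The azide `COC[N:9]=[N+:2]=[N-:7]` carries a methoxymethyl group on N9; N2 is the central nitrogen with the formal positive charge, and N7 is the free terminal nitrogen with the formal negative charge. The partner `C[C:1]1=[CH:4]C1` is a three-membered ring holding the C1-C4 double bond. C1 bears a methyl group, C4 bears only a hydrogen, and a methylene carbon links the two.

With labels the reaction is `COC[N:9]=[N+:2]=[N-:7].C[C:1]1=[CH:4]C1>>COC[N:9]1[N:2]=[N:7][C@H:4]2C[C@@:1]12C`. Two bonds form: N9-C1 is a new bond between the substituted nitrogen and the methyl-bearing carbon, and N7-C4 is a new bond between the terminal nitrogen and the carbon with the hydrogen. In the drawn product `COC[N:9]1[N:2]=[N:7][C@H:4]2C[C@:1]21C` C1-C4 drops to a single bond and stays as the edge shared by the three-membered ring and a new ring of three nitrogens and two carbons. N9-N2 drops to a single bond as well. At the transition state the reacting atoms form a ring of five atoms.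

Several things stay open. Does the path have an intermediate on it? Where on it does the transition state lie? How high is the barrier? How far has each of the two new bonds come at a given point?

Two conventions are needed before any number. For the energies, what follows is electronic energy at B3LYP-D3(BJ)/def2-SVP in the gas phase wherever nothing else is named, with each barrier counted from the complex of the two partners. For the bonds, by bond order is meant the Wiberg bond order in the IAO basis, by charge the IAO charge.

On the shape of the profile, the path runs in one stage. As for the top of it, the transition state lies at 32% of the stretch of the path in which the bonds change, and judged by how far the bond changes have come, the transition state is early. The climb comes out as a 14.6 kcal/mol barrier in electronic energy above the complex of the two partners at B3LYP-D3(BJ)/def2-SVP in the gas phase. A single-point energy on the same geometry yields an 18.7 kcal/mol barrier in electronic energy above the complex of the two partners at ωB97M-V/def2-TZVP//B3LYP-D3(BJ)/def2-SVP in the gas phase.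

Now walk along the path and watch the two nitrogen-carbon distances, one at each end of the azide. Past the top, in the middle of the stretch, the thing to look at is how much bonding each contact holds: at 50% of the stretch of the path in which the bonds change the electronic energy at B3LYP-D3(BJ)/def2-SVP in the gas phase is 10.2 kcal/mol above the complex of the two partners, with N9-C1 at 2.09 Å (bond order 0.44), N7-C4 at 1.99 Å (0.54).

How does each bond's own progress place it on the path? For the bond at the methyl-bearing carbon, N9-C1 reaches half of its change at 55% of the stretch of the path in which the bonds change. For the bond at the carbon with the hydrogen, N7-C4 reaches half of its change at 49% of that stretch.

What remains is the product end, where the question is what lengths the two contacts have in the closed bicycle and where the energy stands. There, at 97% of the stretch of the path in which the bonds change the electronic energy at B3LYP-D3(BJ)/def2-SVP in the gas phase is 35.1 kcal/mol below the complex of the two partners, with N9-C1 at 1.59 Å (bond order 0.91), N7-C4 at 1.49 Å (1.00).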